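Let us start with what is drawn on the board. One partner is `[CH:2]#[CH:8]`, two carbons, C2 and C8, joined by a triple bond and each carrying one hydrogen. The other is `C[CH2:3][CH2:6]N`, a chain of three carbons ending in an amino group. C6 carries that amino group and the hydrogen H6. Its neighbour C3 carries a methyl group and the hydrogen H3. The products are `[CH2:8]=[CH2:2]` and `C/[CH:3]=[CH:6]\N`, so two hydrogens change molecules. C6-H6 breaks and C8-H6 forms. C3-H3 breaks and C2-H3 forms. Between C6 and C3 a single bond is drawn on the left and a double bond on the right, and between C8 and C2 the triple bond is drawn as a double bond in the product. The four carbons and the two hydrogens are the reacting atoms, and at the transition state they make a ring of six atoms.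

What would one say from the structures alone? A forecaster who saw no number reasoned that the two hydrogens should differ. It reasoned that the nitrogen lone pair on the amino group would help H6 leave C6 as a hydride. It thought that H3 would have no such help on C3 and would leave in a more proton-like way. The forecaster concluded that the path would run in two stages over a single saddle. For H3 itself, the forecaster expected its old bond and its new bond to change together. The forecaster argued that stretching two strong bonds to hydrogen at once should be costly, and that the amino group would ease the cost only somewhat. It expected the transition state to be central.

Now we walk the path from the reactant end. We need two conventions on the board. For the energies, the level is B3LYP-D3(BJ)/def2-SVP in the gas phase and the energies are given in electronic energy, unless something else is named; a barrier is counted from the complex of the two partners. For the bonds, the bond orders are of Wiberg's kind, in the IAO basis.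

We look at the four bonds to hydrogen near the start of the stretch. There, 4% into the stretch of the path in which the bonds change, the electronic energy at B3LYP-D3(BJ)/def2-SVP in the gas phase stands at 20.4 kcal/mol above the complex of the two partners; C8-H6 is 1.81 Å long (bond order 0.07), C2-H3 is 1.91 Å long (0.05), C6-H6 is 1.12 Å long (0.88), C3-H3 is 1.11 Å long (0.90).

How high is the top? The calculation gives a barrier of 38.4 kcal/mol in electronic energy above the complex of the two partners at B3LYP-D3(BJ)/def2-SVP in the gas phase. On the same geometry we also have a barrier of 48.1 kcal/mol in electronic energy above the complex of the two partners at ωB97M-V/def2-TZVP//B3LYP-D3(BJ)/def2-SVP in the gas phase. On the height, the blind forecast of 52.0 kcal/mol for the barrier in electronic energy above the complex of the two partners at B3LYP-D3(BJ)/def2-SVP in the gas phase came out 13.6 kcal/mol too high.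

Where does the top lie on the path? The transition state comes at 50% of the stretch of the path in which the bonds change. The blind forecast that the transition state would be central holds: judged by how far the bond changes have come, the transition state is central.

What do the two hydrogens look like at that spot? For the two breaking bonds, C6-H6 is further along than C3-H3 at the transition state. For the two forming bonds, at the transition state, C2-H3 is less advanced than C8-H6.

Next we look past the saddle, again at H6 and H3 and at the carbons on either side of each. Here, 75% into the stretch of the path in which the bonds change, the electronic energy at B3LYP-D3(BJ)/def2-SVP in the gas phase stands at 15.3 kcal/mol above the complex of the two partners; C8-H6 is 1.11 Å long (bond order 0.82), C2-H3 is 1.17 Å long (0.78), C6-H6 is 1.66 Å long (0.12), C3-H3 is 1.64 Å long (0.16).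

What is the overall shape of the path? The blind forecast that the path would run in two stages does not hold: the path runs in one stage.

That leaves the sequence of C3-H3 and C2-H3, and here the forecast that the two bonds would change together along the path is left without a verdict here.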